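`COC(=O)[N-:6][N+:9](C)=[CH2:4].FC(F)(F)[C:8]#[CH:5]>>COC(=O)[N:6]1[N:9](C)[CH2:4][C:8](C(F)(F)F)=[CH:5]1`

`COC(=O)[N-:6][N+:9](C)=[CH2:4].CS[C:8]#[CH:5]>>COC(=O)[N:6]1[N:9](C)[CH2:4][C:8](SC)=[CH:5]1`

One class holds both reactions shown: taken from left to right as drawn, either one is a 1,3-dipolar cycloaddition of an azomethine imine to an alkyne.

The single change between the two structures is the group on C8: a trifluoromethyl group in the trifluoromethyl member, a methylthio group in the methylthio member. The left-hand side of each reaction holds two separate molecules. One of them, common to both members, is the azomethine imine, in which the methylene carbon C4 is doubly bonded to the positively charged N9, and N9 is bonded to the negatively charged N6, which bears the methoxycarbonyl group. The other is the alkyne, with a triple bond C8-C5 and a hydrogen on C5. The right-hand side of each reaction is one neutral molecule with a five-membered ring. Two bonds are new there: C4-C8 and N6-C5. No bond between two atoms is gone, yet C4-N9 drops to a single bond and C8-C5 to a double bond, and the formal charges on N6 and N9 are gone. The changed group sits directly on C8, an atom whose bonds change, on both sides: on the left-hand side at one end of the alkyne, on the right-hand side on a ring carbon.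

The four numbers rest on the structures optimised at B3LYP-D3(BJ)/def2-SVP, on which the harmonic frequencies are computed at the same level; the four reaction energies are computed at B3LYP-D3(BJ)/def2-SVP for the gas phase; one definition serves both members: right-hand side less left-hand side, taken between the separate, relaxed molecules of the two sides; lower means further towards the negative; at 1.0 kcal/mol or less apart, two reaction energies are too close to call; each free energy is that of ideal gases at 1 atm and 298.15 K; where two molecules become one, the free motion of two is traded for vibration in one, and the entropy so lost puts the reaction energy in free energy above the electronic one. The trifluoromethyl member's reaction energy in electronic energy amounts to -77.0 kcal/mol, the methylthio member's to -65.6 kcal/mol: a difference of 11.4 kcal/mol, and the trifluoromethyl member lies lower. The reaction energies in free energy are -59.8 kcal/mol (the trifluoromethyl member) and -48.1 kcal/mol (the methylthio member): a difference of 11.7 kcal/mol, and the trifluoromethyl member lies lower. On paper, the methylthio member's reaction forwards and the trifluoromethyl member's backwards add up to an exchange, whose energy is the methylthio member's reaction energy less the trifluoromethyl member's. The trifluoromethyl member's reaction energy shifts by +17.2 kcal/mol between electronic energy and free energy; the methylthio member's shifts by +17.5 kcal/mol: the difference goes from +11.4 kcal/mol to +11.7 kcal/mol, a change of 0.3 kcal/mol. Within the class (263 counted pairs from 257 reactions), this change of the kind of energy shifts a reaction energy by 18.0 kcal/mol and the difference within a pair by 0.5 kcal/mol, median sizes; in eight pairs out of ten the difference changes by at most 1.0 kcal/mol; a lower member can be named in electronic energy in 197 pairs: in free energy the same member is lower in 194, the other in none, and the call is too close in 3; the pairs counted for the class include this pair. On a further pair from this class, take the difference in free energy to be its value in electronic energy: within 1.0 kcal/mol of that value eight times out of ten; in 194 of the 197 ranked pairs the lower member stays the same; a difference changes by 0.5 kcal/mol in the median, a reaction energy on its own shifts by 18.0 kcal/mol: at least twice as much; the 1.0 kcal/mol reflects how the differences scatter, not how accurate the harmonic treatment is. Carried over unchanged, this pair's difference would be off by 0.3 kcal/mol, within the 1.0 kcal/mol allowed; the ranking is the same both times: the trifluoromethyl member lies lower in electronic energy and in free energy.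

How often such an estimate holds was counted on some computed cases of the class; for further cases it may hold less often.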